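Let us write the step on the board, `C1CC[CH:8]=[N+:3]([O-:7])C1.COC(=O)C[C:2]#[CH:1]>>COC(=O)C[C:2]1=[CH:1][C@H:8]2CCCC[N:3]2[O:7]1`, and start where the forecaster started. The forecaster thought of the triple bond before anything else, and it reasoned that the ester group would stand too far away to exert much pull on it.

The step drawn here, read from left to right, is a 1,3-dipolar cycloaddition of a nitrone to an alkyne. Partner A is `[O-:7][N+:3]1=[CH:8]CCCC1`, which bears N3, O7 and C8, and partner B is `[CH:1]#[C:2]CC(=O)OC`, which bears C1 and C2.

Let us read the drawing slowly before we go back to that reasoning. In partner A, a ring of six atoms holds N3, and C8 sits next to it, joined to it by a double bond. N3 carries O7, and the drawing gives N3 a plus charge and O7 a minus charge. In partner B, C1 is the terminal carbon of the triple bond and carries one hydrogen. C2 is the inner carbon, and it carries a methylene group that leads on to the ester group. Two bonds must form, C8-C1 and O7-C2. On the right of the arrow we see a new ring of five atoms, made of O7, N3, C8, C1 and C2, and it shares the C8-N3 edge with the old ring of six. C8-N3 drops to a single bond, and C1-C2 is drawn as a double bond inside the new ring.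

Now the forecaster again, with those atoms in view. The forecaster expected a barrier above that of an activated triple bond, but it thought the barrier would stay within reach. It reasoned that the barrier should be a little higher because the straight alkyne would have to bend at both ends. The forecaster reasoned that C1 would be the nucleophilic end of the triple bond, helped by the electron-releasing substituent on C2. It reasoned that C8 would be the electrophilic end of the dipole. The forecaster concluded that C8-C1 should be the shorter of the two partial bonds at the transition state, and that O7-C2 should be the longer. The forecaster pictured that transition state as central, with long partial bonds that would still show clear bond development.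

We turn to the calculation. Along the path the bonds change in one stage. Its saddle point is where we look, and the optimised structure there has a C8-C1 distance of 2.15 Å at the transition state. The forecast of 2.20 Å for C8-C1 proved 0.05 Å too long, which counts as a hit. Across the forming ring, the oxygen end shows an O7-C2 distance of 2.08 Å. The forecast of 2.40 Å for O7-C2 proved 0.32 Å too long. The guess that C8-C1 would be the shorter of the two partial bonds does not hold: O7-C2 is the shorter. For scale, we set beside these a C8-C1 distance of 1.51 Å at the product end of the path and an O7-C2 distance of 1.37 Å.

Distances are one measure, and we want a second one beside them: bond orders are Wiberg bond orders in the IAO basis and charges are IAO charges, at B3LYP-D3(BJ)/def2-SVP. With that yardstick in hand, the bond order of C8-C1 at the transition state, 0.37, and that of O7-C2, 0.33, are about the same. The old framework of the reacting atoms shows C8-N3 with a bond order of 1.36 at the transition state, C1-C2 with a bond order of 2.46 and O7-N3 with a bond order of 1.20. Set against the two ends of the path, C8-C1 stands at 37% of its change in bond order, and O7-C2 stands at 31% of its change in bond order. On average the two forming bonds stand at 34% of their change in bond order. On the look of the saddle point as a whole, the blind forecast that the transition state would be central does not hold: this is an early transition state.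

We come to the energies now. Energies are given in enthalpy at ωB97M-V/def2-TZVP//B3LYP-D3(BJ)/def2-SVP in the gas phase and a barrier is counted from the complex of the two partners, unless something else is named. The frontier orbitals of the two partners go on the board side by side. Partner A has the HOMO of partner A at -5.6 eV at B3LYP-D3(BJ)/def2-SVP and the LUMO of partner A at -0.4 eV at B3LYP-D3(BJ)/def2-SVP. Partner B has the HOMO of partner B at -7.5 eV at B3LYP-D3(BJ)/def2-SVP and the LUMO of partner B at 0.1 eV at B3LYP-D3(BJ)/def2-SVP. Across the two partners, the gap from the HOMO of partner B to the LUMO of partner A at B3LYP-D3(BJ)/def2-SVP, 7.1 eV, is larger than the gap from the HOMO of partner A to the LUMO of partner B at B3LYP-D3(BJ)/def2-SVP, 5.7 eV.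

Now the whole step from end to end, where the calculation arrives at a reaction energy that comes to -37.7 kcal/mol between the minima at the two ends of the path, in enthalpy at ωB97M-V/def2-TZVP//B3LYP-D3(BJ)/def2-SVP in the gas phase. That leaves the height of the pass itself. The barrier in enthalpy above the complex of the two partners in the gas phase, always with the saddle point and the minima on both sides as optimised at B3LYP-D3(BJ)/def2-SVP, comes to 18.0 kcal/mol at B3LYP-D3(BJ)/def2-SVP, 19.6 kcal/mol at B3LYP-D3(BJ)/def2-TZVP, 15.5 kcal/mol at PBE0-D3(BJ)/def2-SVP, 19.8 kcal/mol at ωB97X-D/def2-SVP and 20.3 kcal/mol at ωB97M-V/def2-TZVP. The blind forecast of 15.5 kcal/mol for the barrier in enthalpy above the complex of the two partners at ωB97M-V/def2-TZVP//B3LYP-D3(BJ)/def2-SVP in the gas phase proved 4.8 kcal/mol too low.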